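Start with what the drawing gives you: `Brc1ccc(/[CH:5]=[CH:8]/[CH2:7][B:1]2OCCO2)cc1>>Brc1ccc([C@H:5]([CH:8]=[CH2:7])[B:1]2OCCO2)cc1`. On the left, C5 carries the para-bromophenyl ring and one hydrogen, and a double bond joins it to C8. C8 carries one hydrogen and a single bond to C7. C7 is a methylene group, and its remaining bond goes to the boron, B1. What does that boron carry besides? Two oxygens, and a two-carbon bridge links those oxygens, so a five-membered ring of boron, two oxygens and two carbons closes around it.

Now look at the right-hand side. Which carbon carries the boron there? C5. That carbon now bears four different groups, namely hydrogen, the bromophenyl ring, B1 and C8, and the drawing gives it a defined configuration. C8 and C7 make up a vinyl group, with C7 as its methylene end. The bromophenyl ring and the five-membered ring with its oxygens appear unchanged on both sides. Do the two sides differ in their atoms? They do not: one molecule stands on each side of the arrow, and the two are isomers.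

So what has to happen? The boron has to leave one end of the three-carbon chain and bind to the other end. The double bond has to change place as well: on the left it stands between C5 and C8, right on the bromophenyl ring, and on the right it stands between C8 and C7, with C5 between it and that ring. How high is the pass between these two structures?

No structure was relaxed in a solvent: each number there rests on single points at the gas-phase geometries and is set against the gas phase; energies are electronic, at B3LYP-D3(BJ)/def2-SVP, the barrier counted from the minimum at the reactant end of the path; 0.5 kcal/mol or less counts as about the same. The calculation finds a barrier of 42.0 kcal/mol in the gas phase for the passage of B1 from C7 to C5. With the conductor-like model, acetonitrile leaves the barrier unchanged to the tenth of a kcal/mol; toluene leaves it unchanged to the tenth of a kcal/mol: both count as about the same as in the gas phase. With SMD, acetonitrile raises the barrier by 0.5 kcal/mol; toluene raises it by 0.5 kcal/mol: both count as about the same as in the gas phase. The conductor-like model and SMD lie within 0.5 kcal/mol of each other in the barrier, for each solvent. By charge is meant the IAO charge. The labelled atoms are the boron B1 and the three chain carbons C5, C8 and C7: B1-C5 forms, B1-C7 breaks, C7-C8 rises to a double bond and C8-C5 drops to a single bond. Signs aside, the labelled atoms bear about as much charge at the transition state as at the reactant end of the path. In every 100 steps computed alike whose labelled atoms bear about as much charge, signs aside, at the transition state, acetonitrile in the conductor-like model lowers the barrier in 46, raises it in 18 and leaves it about the same in 36: this step belongs to the 36 with about the same barrier; in SMD acetonitrile leaves this step's barrier about the same.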